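`Clc1cc[c:2]([B:6]2OCCO2)cc1.C[C:8](=[O:4])[OH:7]`

Start with the ring of six atoms at the saddle point, the ring in which the bonds of this step change: C2, B6, O4, C8, O7 and H7, in that sequence round the ring. The reaction as drawn carries those labels, except for H7, which is the hydrogen that starts on O7: `Clc1cc[c:2]([B:6]2OCCO2)cc1.C[C:8](=[O:4])[OH:7]>>Clc1cc[cH:2]cc1.C[C:8]([O:4][B:6]1OCCO1)=[O:7]`.

What do you have on the left? The compound `Clc1cc[c:2]([B:6]2OCCO2)cc1` is an aryl ring with chlorine on one carbon and boron on C2, the carbon para to it. B6 belongs to a five-membered ring of its own, made of B6, two oxygens and two carbons, and no bond in that ring changes. The acid `C[C:8](=[O:4])[OH:7]` has C8 bearing a methyl group, a double bond to O4 and a single bond to O7, and O7 holds H7.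

What must break? B6-C2 breaks, and H7-O7 breaks. What takes their place? C2-H7 forms: the hydrogen of the acid ends on the carbon that held boron. B6-O4 forms: the boron ends on the oxygen that was double-bonded to C8. And the two carbon-oxygen bonds of the acid? O7-C8 rises to a double bond, and C8-O4 drops to a single bond.

What comes out on the right? The aryl ring bears H7 at C2, which gives `Clc1cc[cH:2]cc1`, and the chlorine is untouched. The boron ring keeps its five atoms and bears the acetoxy group through O4, which gives `C[C:8](=[O:7])[O:4][B:6]1OCCO1`. Boron has three bonds on either side of the arrow: two to its ring oxygens and a third, to C2 on the left and to O4 on the right. All of this happens in the same step, through one saddle point. How high is that pass?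

Energies are electronic, at B3LYP-D3(BJ)/def2-SVP; the barrier is counted from the complex of the two partners; each number in a solvent rests on single points at the gas-phase geometries and is set against the gas phase; 0.5 kcal/mol or less counts as about the same. In the calculation, this step has a barrier of 25.9 kcal/mol in the gas phase. In the conductor-like model acetonitrile lowers the barrier by 1.5 kcal/mol and toluene lowers it by 0.8 kcal/mol. In SMD acetonitrile lowers the barrier by 1.8 kcal/mol and toluene lowers it by 0.9 kcal/mol. Which of the two continuum models is used, the conductor-like one or SMD, moves the barrier by no more than 0.5 kcal/mol for either solvent. The charges are IAO charges. The named atoms as drawn are C2, the aryl ring carbon bearing boron; B6, the boron; C8, the carboxyl carbon; O4, its double-bonded oxygen; O7, its oxygen bearing H7; and H7, the hydrogen of the acid; at them B6-O4 and C2-H7 form, B6-C2 and H7-O7 break, O7-C8 rises to a double bond and C8-O4 drops to a single bond. At the transition state the named atoms bear about as much charge, signs aside, as at the reactant end of the path. Of every 100 steps computed alike whose named atoms bear about as much charge, signs aside, at the transition state, acetonitrile in the conductor-like model lowers the barrier in 46, leaves it about the same in 36 and raises it in 18: this step is one of the 46 with the lower barrier; in SMD acetonitrile lowers this step's barrier.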